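Start with the drawing: `C/[CH:8]=[CH:4]/[CH:3]=[CH2:6].O=C1C=CC(=O)[CH:1]=[C:5]1F>>C[C@@H:8]1[CH:4]=[CH:3][CH2:6][C@:5]2(F)C(=O)C=CC(=O)[C@H:1]12`. The quinone carries two carbonyl groups, and the two carbons of its reacting double bond each sit next to one of them. C5 bears the fluorine and C1 bears a hydrogen. On the diene, C6 is a bare methylene end and C8 bears the methyl group. The bonds C6-C5 and C8-C1 form, and a new six-membered ring closes. C5-C1, C6-C3 and C4-C8 each drop to a single bond, while C3-C4 rises to a double bond.

The second member is the same reaction with one swap: `FC(F)(F)/[CH:8]=[CH:4]/[CH:3]=[CH2:6].O=C1C=CC(=O)[CH:1]=[C:5]1F>>O=C1C=CC(=O)[C@H:1]2[C@@H:8](C(F)(F)F)[CH:4]=[CH:3][CH2:6][C@@:5]12F`. The methyl group on C8 is replaced by a trifluoromethyl group, and the quinone stays as it was. The change therefore sits directly on a reacting atom, the carbon that forms C8-C1.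

From the structures one would expect the diene to donate electrons into the quinone. The forecaster reasoned that a methyl group on the diene end should raise its donor character and lower the barrier. The forecaster argued that a trifluoromethyl group would pull electron density out of the diene and raise the barrier. It also thought that this group would cost something extra when pressed against the quinone ring. The forecaster concluded that the electronic effect should outweigh the rest. The forecaster expected the methyl member to have the lower barrier, and it guessed a figure for the gap.

Barriers are counted from the separated molecules; unless something else is named they are given in electronic energy, in the gas phase, at ωB97M-V/def2-TZVP//B3LYP-D3(BJ)/def2-SVP. On the direction of the effect, the blind forecast that the methyl member would have the lower barrier holds: the barrier in electronic energy above the separated molecules at ωB97M-V/def2-TZVP//B3LYP-D3(BJ)/def2-SVP in the gas phase for the trifluoromethyl member, 18.5 kcal/mol, is higher than that for the methyl member, 14.1 kcal/mol. The blind forecast of 4.0 kcal/mol for the gap by which the methyl member would lie below the other, both barriers taken in electronic energy above the separated molecules at ωB97M-V/def2-TZVP//B3LYP-D3(BJ)/def2-SVP in the gas phase, came out 0.4 kcal/mol too small, which counts as a hit. From one member to the other, the barrier in electronic energy above the separated molecules at ωB97M-V/def2-TZVP//B3LYP-D3(BJ)/def2-SVP in the gas phase of the trifluoromethyl member lies 4.4 kcal/mol above that of the methyl member.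

Both members pass through an endo transition state, with a ring of six reacting atoms. The bond to ask about next is C8-C1, the one at the changed carbon. C8-C1 at the transition state of the trifluoromethyl member, 2.20 Å, is shorter than that bond at the transition state of the methyl member, 2.32 Å. By bond order is meant the Wiberg bond order in the IAO basis, at B3LYP-D3(BJ)/def2-SVP. The share of its change in bond order that C8-C1 has made at the transition state of the methyl member, 32%, is smaller than that at the transition state of the trifluoromethyl member, 38%.

Then comes C6-C5, at the methylene end of the diene. C6-C5 at the transition state of the trifluoromethyl member, 2.24 Å, is longer than that bond at the transition state of the methyl member, 2.07 Å. The share of its change in bond order that C6-C5 has made at the transition state of the methyl member, 44%, is larger than that at the transition state of the trifluoromethyl member, 34%.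

Now each member on its own. C8-C1 at the transition state of the methyl member, 2.32 Å, is longer than C6-C5, 2.07 Å, and C8-C1 at the transition state of the trifluoromethyl member, 2.20 Å, is shorter than C6-C5, 2.24 Å. At the transition state of the trifluoromethyl member, C8-C1 and C6-C5 are about equally far along. Across the pair, the transition state is early in both members.

At the end of the path, the reaction energy in electronic energy between the separate, relaxed molecules of the two sides at ωB97M-V/def2-TZVP//B3LYP-D3(BJ)/def2-SVP in the gas phase for the methyl member, -43.4 kcal/mol, and that for the trifluoromethyl member, -43.0 kcal/mol, are about the same. Beside the first pair of barriers stands a second pair: the barrier in electronic energy above the separated molecules at B3LYP-D3(BJ)/def2-SVP in the gas phase for the methyl member, 7.1 kcal/mol, is lower than that for the trifluoromethyl member, 10.8 kcal/mol.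

Does the barrier go along with a bond length at the transition state here?

In this pair the lower barrier in electronic energy above the separated molecules at ωB97M-V/def2-TZVP//B3LYP-D3(BJ)/def2-SVP in the gas phase goes with the shorter C6-C5 distance at the transition state.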